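`FC(F)[CH2:5][OH:8].COC[C:6](C)=[O:9]`

How much can one group on C5 do to a hydrogen exchange between an alcohol and a ketone? Let me walk you through it.

Take the difluoromethyl member as drawn: `FC(F)[CH2:5][OH:8].COC[C:6](C)=[O:9]>>FC(F)[CH:5]=[O:8].COC[C@H:6](C)[OH:9]`. The alcohol `[OH:8][CH2:5]C(F)F` hands two hydrogens to the ketone `COC[C:6](C)=[O:9]`. H5 leaves C5 and goes to C6, so H5-C5 breaks and H5-C6 forms. H8 leaves O8 and goes to O9, so O8-H8 breaks and H8-O9 forms. C5-O8 rises to a double bond, and C6-O9 drops to a single bond.

Now the change. In the second member the alcohol is `[OH:8][CH2:5]c1cccc(F)c1`, and the ketone stays as it was. The difluoromethyl group on C5 gives way to the 3-fluorophenyl group, and nothing else differs. Where does that group sit? Directly on C5, an atom whose bond to H5 breaks in this step.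

You now have three questions. What does the swap do to the barrier? What does it do to the four bonds at the transition state? Where does the step end?

Take the barrier. In this calculation, the level is ωB97M-V/def2-TZVP//B3LYP-D3(BJ)/def2-SVP in the gas phase, the energies are given in electronic energy and a barrier is counted from the separated molecules, unless something else is named. Going from the difluoromethyl member to the 3-fluorophenyl member lowers the barrier in electronic energy above the separated molecules at ωB97M-V/def2-TZVP//B3LYP-D3(BJ)/def2-SVP in the gas phase by 7.7 kcal/mol, from 32.8 kcal/mol to 25.1 kcal/mol.

What do the two transition states look like? Here bond orders are Wiberg bond orders in the IAO basis and charges are IAO charges, at B3LYP-D3(BJ)/def2-SVP, and the transition state is central in both members.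

Start at C5, where the group stands. The bonds to ask about are H5-C5 and H5-C6, which share H5. The optimised structure has lengths of 1.35 Å for H5-C6 and 1.11 Å for H8-O9 and 1.33 Å for H5-C5 and 1.30 Å for O8-H8 at the transition state of the difluoromethyl member. Its counterpart has lengths of 1.34 Å for H5-C6 and 1.19 Å for H8-O9 and 1.34 Å for H5-C5 and 1.20 Å for O8-H8 at the transition state of the 3-fluorophenyl member. Across the pair, the two members are about the same in the H5-C6 distance, the H5-C5 distance, the charge on H5, the charge on O8, the charge on H8, the charge on C6 and the charge on O9, all at the transition state. What about the balance at H5? H5-C5 and H5-C6 are about equally far along at the transition state of the difluoromethyl member.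

Now H8, on its way from O8 to O9. What happens at O8-H8? O8-H8 at the transition state of the 3-fluorophenyl member, 1.20 Å, is shorter than that bond at the transition state of the difluoromethyl member, 1.30 Å. And at H8-O9? H8-O9 at the transition state of the 3-fluorophenyl member, 1.19 Å, is longer than that bond at the transition state of the difluoromethyl member, 1.11 Å. How evenly do the bonds change within each member? H8-O9 and O8-H8 are about equally far along at the transition state of the difluoromethyl member, and H5-C6, H8-O9, H5-C5 and O8-H8 are about equally far along at the transition state of the 3-fluorophenyl member.

What charge sits on C5, the atom that bears the group? The charge on C5 at the transition state of the difluoromethyl member, 0.10 e, is more negative than that at the transition state of the 3-fluorophenyl member, 0.13 e.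

Where does each step end? The reaction energy in electronic energy between the separate, relaxed molecules of the two sides at ωB97M-V/def2-TZVP//B3LYP-D3(BJ)/def2-SVP in the gas phase for the 3-fluorophenyl member, -2.0 kcal/mol, is lower than that for the difluoromethyl member, 8.7 kcal/mol.

And the H8-O9 distance at the transition state, how does it go with the barrier?

In this pair the lower barrier in electronic energy above the separated molecules at ωB97M-V/def2-TZVP//B3LYP-D3(BJ)/def2-SVP in the gas phase goes with the longer H8-O9 distance at the transition state.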